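Note to self, reacting atoms as drawn in `[CH:2]#[N+:8][O-:4].CC(C)N(C)[C:7]#[N:9]>>CC(C)N(C)[c:7]1[o:4][n:8][cH:2][n:9]1`: C2 carries a single hydrogen, and C7 carries an amino nitrogen that bears one methyl and one isopropyl group. The step drawn here, read from left to right, is a 1,3-dipolar cycloaddition of a nitrile oxide to a nitrile.

On the left stand two molecules. `[CH:2]#[N+:8][O-:4]` is the nitrile oxide, a chain of three atoms: C2 triple-bonded to N8, N8 singly bonded to O4, with a positive formal charge on N8 and a negative one on O4. `CC(C)N(C)[C:7]#[N:9]` is the nitrile: C7 is triple-bonded to N9, and the amino nitrogen is its only other neighbour. That nitrogen has three carbon neighbours, C7, the methyl carbon and the central carbon of the isopropyl group, and it is no reacting atom. On the right stands one molecule, `CC(C)N(C)[c:7]1[o:4][n:8][cH:2][n:9]1`, a five-membered ring of C7, O4, N8, C2 and N9 with no formal charges. Two bonds form: C2-N9 and O4-C7 are the new ones, and they close the ring. No bond is gone outright from the drawing. C2-N8 and N9-C7 are triple on the left; in the ring neither is triple. The amino group stands on C7 of the ring, next to both O4 and N9, and the hydrogen stands on C2, next to both N8 and N9.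

Reaction energies are differences between the separate, relaxed molecules of the two sides; both levels are run on one set of geometries, from B3LYP-D3(BJ)/def2-SVP; the comparison is of electronic energies in the gas phase. The reaction energy of this step is -63.5 kcal/mol at M06-2X/def2-TZVP, -66.9 kcal/mol at ωB97M-V/def2-TZVP: a shift of -3.4 kcal/mol. In this class, with 66 steps counted, the median shift is -3.9 kcal/mol and eight of ten fall between -4.5 kcal/mol and -2.7 kcal/mol; this step, one of those counted, lies inside that span. For a further step of this class, its reaction energy at M06-2X/def2-TZVP less 3.9 kcal/mol stands for the one at ωB97M-V/def2-TZVP, with a margin of 1.2 kcal/mol, that span's farthest reach from its median; the margin is on the shift between the two levels alone, not on how accurate either level is. For this step the rule yields -63.5 kcal/mol less 3.9 kcal/mol, that is -67.4 kcal/mol; at ωB97M-V/def2-TZVP the calculation gives -66.9 kcal/mol; the difference, 0.5 kcal/mol, is inside the margin.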